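The forecaster had the structures, the bonds that change, the level and the medium in front of it, and no number from the calculation. The page shows this: `[CH:4]#[N+:3][CH2-:9].CC[C:8](C=O)=[CH2:6]>>CC[C@@:8]1(C=O)[CH:4]=[N:3][CH2:9][CH2:6]1`. As drawn, from left to right, this step is a 1,3-dipolar cycloaddition of a nitrile ylide to an alkene. Partner A is `[CH:4]#[N+:3][CH2-:9]`, which bears N3, C4 and C9, and partner B is `[CH2:6]=[C:8](C=O)CC`, which bears C6 and C8. Partner A is a chain of three atoms: a methylene end with a formal minus charge, a nitrogen with a formal plus charge, and a carbon with one hydrogen, tied to that nitrogen by a triple bond. Partner B carries an ethyl group and an aldehyde group on C8, and C6 is its bare methylene end. Two bonds form, C4-C8 and C9-C6, and C8-C6 drops to a single bond. The product is a five-membered ring with a carbon-nitrogen double bond in it and a quaternary ring carbon bearing the ethyl and aldehyde groups.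

The forecaster reasoned that partner A should be rich in electrons at C9. It thought that the aldehyde should draw density out of the double bond of partner B and make C6 the electrophilic end. It reasoned that the orbitals should match well, and that the main cost would be bringing two molecules together. The forecaster guessed a figure for the barrier from these thoughts alone. The forecaster expected the charged carbon C9 to close on the open end C6, so that C9-C6 should be fairly advanced at the transition state. C4-C8 was expected to stay long, because C4 would have to reach an inner carbon loaded with both the ethyl and the aldehyde groups. The forecaster concluded that one bond partly formed and the other hardly begun should mean an early transition state.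

Now to the computed path. In the calculation the path has a single stage, with a single imaginary frequency of 339i cm-1 at its top. The transition state is s-cis: the oxygen of the carbonyl group on C8 stands on the same side of its bond to C8 as the double bond C8-C6.

Take the inner bond to begin with: the optimised structure has a C4-C8 distance of 2.56 Å at the transition state. The forecast of 2.65 Å for C4-C8 turned out 0.09 Å too long, which counts as a hit. On the methylene side, the same structure has a C9-C6 distance of 2.35 Å. The forecast of 2.20 Å for C9-C6 turned out 0.15 Å too short, which counts as a hit. For scale, the closed ring has a C4-C8 distance of 1.53 Å at the product end of the path and a C9-C6 distance of 1.55 Å.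

A synthetic chemist wants the price of the step next. What follows is free energy (harmonic, 1 atm) at ωB97M-V/def2-TZVP on geometries from B3LYP-D3(BJ)/def2-SVP in the gas phase, with each barrier counted from the separated molecules, wherever nothing else is named. The step has a barrier that comes to 17.6 kcal/mol in free energy (harmonic, 1 atm) above the separated molecules at ωB97M-V/def2-TZVP//B3LYP-D3(BJ)/def2-SVP in the gas phase. The blind forecast of 19.0 kcal/mol for the barrier in free energy (harmonic, 1 atm) above the separated molecules at ωB97M-V/def2-TZVP//B3LYP-D3(BJ)/def2-SVP in the gas phase turned out 1.4 kcal/mol too high, which counts as a hit. Across the whole step there is a -52.9 kcal/mol reaction energy in free energy (harmonic, 1 atm) between the separate, relaxed molecules of the two sides at ωB97M-V/def2-TZVP//B3LYP-D3(BJ)/def2-SVP in the gas phase.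

Which way do the electrons run on the way up? The frontier levels to compare are the HOMO of partner A at -5.8 eV at B3LYP-D3(BJ)/def2-SVP and the LUMO of partner B at -1.9 eV at B3LYP-D3(BJ)/def2-SVP. The gap from the HOMO of partner B to the LUMO of partner A at B3LYP-D3(BJ)/def2-SVP, 6.6 eV, is larger than the gap from the HOMO of partner A to the LUMO of partner B at B3LYP-D3(BJ)/def2-SVP, 3.9 eV. By bond order is meant the Wiberg bond order in the IAO basis, by charge the IAO charge, at B3LYP-D3(BJ)/def2-SVP. At the saddle point, partner A has given up 0.17 e of charge at the transition state, and partner B has taken up 0.17 e of charge at the transition state.

How far have the bonds come at that point? The two existing bonds on the list show a bond order of 1.60 for C8-C6 at the transition state and a bond order of 1.45 for N3-C9. The new bonds show a bond order of 0.15 for C4-C8 and a bond order of 0.28 for C9-C6. Bond by bond, C4-C8 has covered 15% of the way to its product bond order, and C9-C6 has covered 28% of the way to its product bond order. The motion over the top divides up as well: C4-C8 makes up 27% of the stretching of the two forming bonds in the imaginary mode, and C9-C6 makes up 73% of the stretching of the two forming bonds in the imaginary mode. The two forming bonds have made 21% of their change in bond order on average at the transition state. As for where this saddle point sits on the path, the blind forecast that the transition state would be early holds: this is an early transition state.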